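`C[Se:2]c1ccccc1Cl.C1CC1[C:6](=[O:9])[O:4][OH:1]`

Two bonds have to form, Se2-O1 and H1-O9, and two have to break, O1-H1 and O1-O4. The step as drawn is `C[Se:2]c1ccccc1Cl.C1CC1[C:6](=[O:9])[O:4][OH:1]>>C[Se@:2](c1ccccc1Cl)=[O:1].C1CC1[C:6]([OH:9])=[O:4]`. As drawn, from left to right, this step is an oxidation of a selenide to the selenoxide by a peracid. The selenide `C[Se:2]c1ccccc1Cl` carries a methyl group and a benzene ring on selenium, and that ring bears a chlorine on the carbon next to the one joined to selenium. The peracid `[O:9]=[C:6]([O:4][OH:1])C1CC1` bears a three-membered carbon ring. That ring stands on C6, which also holds O9 by a double bond and O4 by a single bond. O4 is joined to O1, and O1 holds H1. O1 therefore has to leave O4 and H1 and end on Se2, while H1 has to end on O9. On the acid side of the drawing, O4 and O9 trade roles: O4-C6 rises to a double bond and C6-O9 drops to a single bond. Se2 ends up with a double bond to O1. What stays open is how high the barrier stands, where on the path the transition state lies, and in which order the bonds move.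

The level is B3LYP-D3(BJ)/def2-SVP in the gas phase, the energies are given in electronic energy and a barrier is counted from the complex of the two partners, unless something else is named. The bond orders are of Wiberg's kind, in the IAO basis. The atoms to watch are O1, Se2, H1, O4 and O9. At 2% of the stretch of the path in which the bonds change, the electronic energy at B3LYP-D3(BJ)/def2-SVP in the gas phase is 10.4 kcal/mol above the complex of the two partners, with Se2-O1 at 2.59 Å (bond order 0.08), H1-O9 at 1.78 Å (0.09), O1-H1 at 0.99 Å (0.75), O1-O4 at 1.47 Å (0.90).

Where on the path does the transition state lie? The transition state comes at 40% of the stretch of the path in which the bonds change. How high does it stand? The calculation gives a 15.9 kcal/mol barrier at B3LYP-D3(BJ)/def2-SVP in the gas phase, in electronic energy, above the complex of the two partners. Beside it stands a 23.3 kcal/mol barrier at ωB97M-V/def2-TZVP//B3LYP-D3(BJ)/def2-SVP in the gas phase, in electronic energy, above the complex of the two partners.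

How far have the bonds come at that point? At the transition state the four forming and breaking bonds stand, on average, at 26% of their change in bond order; under 40% counts as early and over 60% as late, so it is early; the per cent of the stretch measures something else, the place on the way. How do O1-O4 and H1-O9 compare there? At the transition state, H1-O9 is less advanced than O1-O4. And Se2-O1 against H1-O9? Se2-O1 is further along than H1-O9 at the transition state.

Do the bonds change together or one after the other? Along the path O1-O4 changes before H1-O9, and along the path O1-H1 lags behind Se2-O1. For the two bonds at H1, along the path H1-O9 and O1-H1 change together. Along the path the bonds change in one stage.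

The bonds to read next are Se2-O1 and O1-O4. At 50% of the stretch of the path in which the bonds change, the electronic energy at B3LYP-D3(BJ)/def2-SVP in the gas phase is 15.4 kcal/mol above the complex of the two partners, with Se2-O1 at 2.13 Å (bond order 0.54), H1-O9 at 1.67 Å (0.14), O1-H1 at 1.01 Å (0.72), O1-O4 at 1.93 Å (0.40). The path goes on beyond the point at 50% of that stretch: the energy there is still 47.5 kcal/mol above the minimum at the product end of the path. The whole path carries a reaction energy of -32.1 kcal/mol at B3LYP-D3(BJ)/def2-SVP in the gas phase, in electronic energy, between the minima at the two ends of the path.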